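Student: Can you take me along the path of this reaction, from the two reactants to the ring?

Tutor: Gladly. We start with the drawings and read them slowly, atom by atom. Here is the reaction, with its reacting atoms labelled: `[CH:7]#[N+:1][CH2-:9].COc1ccccc1[C:2]#[C:4]C>>COc1ccccc1[C:2]1=[C:4](C)[CH2:9][N:1]=[CH:7]1`.

Take the left-hand partner first. C7 is a terminal carbon with one hydrogen, and it is triple-bonded to N1, which carries the formal positive charge. N1 is also bonded to C9, a methylene end with the formal negative charge. So C7, N1 and C9 make a chain of three atoms, and the only other substituents on its two end carbons are hydrogens.

Now the second partner. C2 and C4 are joined by a triple bond. C2 bears a benzene ring, with a methoxy group on the ring carbon next to the point of attachment. C4 bears a methyl group.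

On the right of the arrow stands a molecule with a five-membered ring. Its atoms run C2, C4, C9, N1, C7 and back to C2. C4 keeps its methyl group and C2 keeps its benzene ring. Two bonds must form, C7-C2 and C9-C4, and C2-C4 and C7-N1 are each drawn triple on the left and double on the right.

As drawn, from left to right, this step is a 1,3-dipolar cycloaddition of a nitrile ylide to an alkyne.

Now we turn to the calculation, and two conventions come in here. Energies are given in electronic energy at B3LYP-D3(BJ)/def2-SVP in the gas phase, unless something else is named, and a barrier is counted from the complex of the two partners. Also, the bond orders are of Wiberg's kind, in the IAO basis and the charges are IAO charges.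

Where does the transition state lie on the way? The transition state comes at 26% of the stretch of the path in which the bonds change.

How far have the bond changes come there? Judged by how far the bond changes have come at the transition state, 20% on average (under 40% early, over 60% late), the transition state is early; the per cent of the stretch says where it lies on the way, which is another measure.

How high is the barrier? Here the climb comes out as a barrier of 16.0 kcal/mol in electronic energy above the complex of the two partners at B3LYP-D3(BJ)/def2-SVP in the gas phase. Beside it stands a barrier of 16.7 kcal/mol in electronic energy above the complex of the two partners at ωB97M-V/def2-TZVP//B3LYP-D3(BJ)/def2-SVP in the gas phase.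

Along the path the bonds change in one stage.

Let us walk that path with our eyes on two pairs of atoms, C7 with C2 and C9 with C4.

25% into the stretch of the path in which the bonds change, the electronic energy at B3LYP-D3(BJ)/def2-SVP in the gas phase stands at 16.0 kcal/mol above the complex of the two partners; C7-C2 is 2.48 Å long (bond order 0.18), C9-C4 is 2.44 Å long (0.21).

Stay with C7-C2 and C9-C4, and go on beyond the transition state.

52% into the stretch of the path in which the bonds change, the electronic energy at B3LYP-D3(BJ)/def2-SVP in the gas phase stands at 3.8 kcal/mol above the complex of the two partners; C7-C2 is 2.19 Å long (bond order 0.50), C9-C4 is 2.10 Å long (0.60).

At 52% of that stretch the path is not yet at its end: the energy there lies 86.9 kcal/mol above the minimum at the product end of the path.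

The calculation gives a reaction energy of -83.1 kcal/mol in electronic energy between the minima at the two ends of the path at B3LYP-D3(BJ)/def2-SVP in the gas phase.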